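Notes to self on this cycloaddition, starting from the drawings. The dipole is `CC/[CH:2]=[N+:3](/C)[O-:6]`: C2 carries an ethyl group and one hydrogen, N3 carries a methyl group and the formal positive charge, and O6 carries the formal negative charge. The alkene is `C[Se][CH:1]=[CH2:9]`: C1 carries the methylseleno group and one hydrogen, and C9 is a methylene end.

The dipole offers two ends, C2 and O6, and the alkene offers two ends, C1 and C9, so they can pair up in two ways. One pairing is `CC/[CH:2]=[N+:3](/C)[O-:6].C[Se][CH:1]=[CH2:9]>>CC[C@@H:2]1[N:3](C)[O:6][CH2:9][C@@H:1]1[Se]C`. Here C2-C1 forms and O6-C9 forms, so the substituted carbon ends up bonded to carbon. The other pairing is `CC/[CH:2]=[N+:3](/C)[O-:6].C[Se][CH:1]=[CH2:9]>>CC[C@@H:2]1[N:3](C)[O:6][C@@H:1]([Se]C)[CH2:9]1`. Here C2-C9 forms and O6-C1 forms, so the substituted carbon ends up bonded to oxygen. Either way a ring of five atoms closes, with N3 and O6 neighbours in it, and C2-N3 and C1-C9 each drop to a single bond. Each pairing then goes by two names, exo and endo, with methylseleno as the reference group. That makes four paths. The exo substituted carbon at carbon path ends in `CC[C@H]1[C@@H]([Se]C)CON1C`, the endo substituted carbon at carbon path in `CC[C@@H]1[C@@H]([Se]C)CON1C`, the endo substituted carbon at oxygen path in `CC[C@H]1C[C@H]([Se]C)ON1C`, and the exo substituted carbon at oxygen path in `CC[C@H]1C[C@@H]([Se]C)ON1C`.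

From the structures alone one would expect the barriers to depend on how the ends pair up. The forecaster reasoned that the methylseleno group donated through its lone pairs. It reasoned that this left C9 with the larger share of the nucleophilic character and C1 with the positive end of the polarization. The forecaster thought that C2 was the electrophilic end of the dipole and that O6 was its nucleophilic end. It judged that C2 with C9 and O6 with C1 would be the matched pairing. That pairing should also keep the methylseleno group away from the carbon bearing the ethyl group. The substituted carbon at carbon paths would put two substituted carbons side by side, and the forecaster expected that both would lie above the two substituted carbon at oxygen paths. Within each pairing the forecaster expected that exo would lie below endo. It reasoned that an endo methylseleno group would come near the ethyl group and the methyl group on N3, but it was mistaken about the ethyl group, which in this Z nitrone lies on the exo side.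

What follows is electronic energy at ωB97M-V/def2-TZVP on geometries from B3LYP-D3(BJ)/def2-SVP in the gas phase, with each barrier counted from the separated molecules, wherever nothing else is named. Now the four barriers: the blind forecast that the barriers would rise in the order the exo substituted carbon at oxygen path, the endo substituted carbon at oxygen path, the exo substituted carbon at carbon path and the endo substituted carbon at carbon path does not hold: in rising order of the barrier in electronic energy above the separated molecules at ωB97M-V/def2-TZVP//B3LYP-D3(BJ)/def2-SVP in the gas phase: the exo substituted carbon at oxygen path, 12.4 kcal/mol; the endo substituted carbon at oxygen path, 13.7 kcal/mol, and the endo substituted carbon at carbon path, 13.9 kcal/mol, about the same; the exo substituted carbon at carbon path, 18.8 kcal/mol.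

Between the two paths with the substituted carbon at oxygen, the barrier in electronic energy above the separated molecules at ωB97M-V/def2-TZVP//B3LYP-D3(BJ)/def2-SVP in the gas phase of the exo substituted carbon at oxygen path lies 1.3 kcal/mol below that of the endo substituted carbon at oxygen path. The exo substituted carbon at oxygen path is favoured over the endo substituted carbon at oxygen path, of the paths computed. Looking across the two pairings, the barrier in electronic energy above the separated molecules at ωB97M-V/def2-TZVP//B3LYP-D3(BJ)/def2-SVP in the gas phase of the endo substituted carbon at carbon path lies 1.5 kcal/mol above that of the exo substituted carbon at oxygen path. For the two exo paths, the barrier in electronic energy above the separated molecules at ωB97M-V/def2-TZVP//B3LYP-D3(BJ)/def2-SVP in the gas phase of the exo substituted carbon at oxygen path lies 6.4 kcal/mol below that of the exo substituted carbon at carbon path. The whole series covers a range of 6.4 kcal/mol between the lowest and the highest value of the barrier in electronic energy above the separated molecules at ωB97M-V/def2-TZVP//B3LYP-D3(BJ)/def2-SVP in the gas phase in the series.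

Now the transition states. In each of the four the reacting atoms form a ring of five atoms. The bond orders are of Wiberg's kind, in the IAO basis, at B3LYP-D3(BJ)/def2-SVP.

Take the exo substituted carbon at carbon path: C2-C1 has covered 41% of the way to its product bond order at the transition state of the exo substituted carbon at carbon path, and O6-C9 has covered 40% of the way to its product bond order. C2-C1 and O6-C9 are about equally far along at the transition state of the exo substituted carbon at carbon path. The two forming bonds have made 41% of their change in bond order on average at the transition state of the exo substituted carbon at carbon path, and the transition state of the exo substituted carbon at carbon path is central.

On the endo substituted carbon at carbon path, C2-C1 has covered 40% of the way to its product bond order at the transition state of the endo substituted carbon at carbon path, and O6-C9 has covered 40% of the way to its product bond order. C2-C1 and O6-C9 are about equally far along at the transition state of the endo substituted carbon at carbon path. The two forming bonds have made 40% of their change in bond order on average at the transition state of the endo substituted carbon at carbon path, and the transition state of the endo substituted carbon at carbon path is central.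

Over to the other pairing, where the labels change partners. On the endo substituted carbon at oxygen path, C2-C9 has covered 45% of the way to its product bond order at the transition state of the endo substituted carbon at oxygen path, and O6-C1 has covered 33% of the way to its product bond order. The two forming bonds have made 39% of their change in bond order on average, and the transition state of the endo substituted carbon at oxygen path is early.

Its exo counterpart comes next: C2-C9 has covered 45% of the way to its product bond order at the transition state of the exo substituted carbon at oxygen path, and O6-C1 has covered 32% of the way to its product bond order. The two forming bonds have made 39% of their change in bond order on average, and the transition state of the exo substituted carbon at oxygen path is early.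

How evenly do the two forming bonds move in each transition state? In rising order of the synchronicity at the transition state: the exo substituted carbon at oxygen path, 0.83, and the endo substituted carbon at oxygen path, 0.84, about the same; the endo substituted carbon at carbon path, 0.99, and the exo substituted carbon at carbon path, 1.00, about the same.

Now the product side of each path. In rising order of the reaction energy in electronic energy between the separate, relaxed molecules of the two sides at ωB97M-V/def2-TZVP//B3LYP-D3(BJ)/def2-SVP in the gas phase: the endo substituted carbon at oxygen path, -33.2 kcal/mol, and the exo substituted carbon at oxygen path, -33.2 kcal/mol, about the same; the endo substituted carbon at carbon path, -31.0 kcal/mol; the exo substituted carbon at carbon path, -29.3 kcal/mol. Does the reaction energy go along with the barrier here? Among the four paths, in every pair that differs in both, the lower barrier in electronic energy above the separated molecules at ωB97M-V/def2-TZVP//B3LYP-D3(BJ)/def2-SVP in the gas phase goes with the lower reaction energy between the separate, relaxed molecules of the two sides; in one further pair the barrier differs though the reaction energy does not.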